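`C/[CH:8]=[CH:3]/[N:4]=[C:7]=N`

The bonds that have to be made or changed are C8-C7, C3-C8, C3-N4 and N4-C7, in the step `C/[CH:8]=[CH:3]/[N:4]=[C:7]=N>>[H]/N=[C:7]1\[N:4]=[CH:3][CH:8]1C`. The bonds that change in this step: a carbon-carbon bond forms, a carbon-nitrogen single bond becomes a double bond, a carbon-carbon double bond becomes a single bond and a carbon-nitrogen double bond becomes a single bond; the members of its class, steps that start from one molecule, drawn from a public data set and recomputed here, share this pattern. The class takes in which changing bonds share an atom and leaves out all else in a structure; in size the members go up to 10 non-hydrogen atoms. The reactant is an open chain of six non-hydrogen atoms, a carbodiimide with an alkenyl group on N4. C8 carries a methyl group and one hydrogen and is double-bonded to C3, and the double bond is drawn trans. C3 carries one hydrogen and is singly bonded to N4. N4 is double-bonded to C7, the central carbon of the carbodiimide unit, and C7 is double-bonded on its other side to a terminal nitrogen with one hydrogen. Along the chain, C7 lies two bonds from C3 and three from C8. The new bond C8-C7 joins the methyl-bearing alkene carbon to the carbodiimide carbon. C3-C8 drops to a single bond, C3-N4 rises to a double bond and N4-C7 drops to a single bond. The product is a four-membered ring made of C7, N4, C3 and C8. In it C8 bears the methyl group and one hydrogen, C3 one hydrogen, N4 nothing beyond its two ring neighbours, and C7 the nitrogen outside the ring. Gas phase, electronic energies, barriers from the minimum at the reactant end of the path; the geometries come from B3LYP-D3(BJ)/def2-SVP. This step's barrier is 45.4 kcal/mol at B3LYP-D3(BJ)/def2-SVP and 41.2 kcal/mol at ωB97M-V/def2-TZVP: it moves by -4.2 kcal/mol. The class's own record, 289 steps computed alike: a median move of -0.8 kcal/mol, eight of ten from -3.4 kcal/mol to +0.7 kcal/mol: this step lies under the lower end of that span. A median move of -0.8 kcal/mol is less than the scatter around it: the allowance counts for more than the median; for a next step of this class computed alike, add the class's median to its barrier at B3LYP-D3(BJ)/def2-SVP and allow 2.6 kcal/mol either way for the barrier at ωB97M-V/def2-TZVP: of the steps counted, eight of ten or more bear that out. Taken as it is, this step's barrier at B3LYP-D3(BJ)/def2-SVP misses the one at ωB97M-V/def2-TZVP by 4.2 kcal/mol; adding the median gives 44.6 kcal/mol and leaves 3.4 kcal/mol: outside the allowance. This step is itself among the 289 steps counted.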